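`FC(F)(F)c1cccc[n:5]1.C[C:2](=[O:3])[O:4][OH:7]`

On one side of the reacting nitrogen N5 stands a ring carbon with a trifluoromethyl group, on the other a ring carbon with a hydrogen; the reacting oxygen O7 carries H7 and is bonded to O4. The step as drawn is `FC(F)(F)c1cccc[n:5]1.C[C:2](=[O:3])[O:4][OH:7]>>FC(F)(F)c1cccc[n+:5]1[O-:7].C[C:2]([OH:3])=[O:4]`. As drawn, from left to right, this step is an oxidation of a pyridine at nitrogen to its N-oxide by a peracid. The pyridine `FC(F)(F)c1cccc[n:5]1` is a six-membered ring of five carbons and N5, with no charge drawn on it. The peracid `C[C:2](=[O:3])[O:4][OH:7]` has O4 on C2, and C2 also bears a methyl group and a double bond to O3. Two bonds form and two break. N5-O7 forms and O7-O4 breaks, as O7 passes from O4 to N5. O7-H7 breaks and H7-O3 forms, as H7 passes from O7 to O3. On C2, the C2-O3 bond drops to a single bond and O4-C2 rises to a double bond. The ring product `[O-:7][n+:5]1ccccc1C(F)(F)F` has a positive charge drawn on N5 and a negative charge on O7, and O7 has N5 as its one partner. The acid `C[C:2](=[O:4])[OH:3]` has O4 as its carbonyl oxygen and O3 as its hydroxyl oxygen. Every barrier here is an electronic energy at B3LYP-D3(BJ)/def2-SVP; the geometries are those optimised in the gas phase, and a solvent model enters by single-point energies on them; a barrier is counted from the separated molecules. For this step a barrier of 17.1 kcal/mol in the gas phase stands beside one of 10.3 kcal/mol in a conductor-like polarizable continuum model of acetonitrile: the change of medium shifts the barrier by -6.8 kcal/mol. Looking at all 56 counted steps of this class, the median of the shifts is -4.6 kcal/mol, and -5.3 kcal/mol to -3.6 kcal/mol is the span of eight in ten; this step, itself counted, lies below that span. When a further step of the class is taken up, its barrier in the gas phase less 4.6 kcal/mol stands for the one in the conductor-like model of acetonitrile, in most cases within 1.0 kcal/mol, the farthest that the span runs from its median; the margin takes up the spread of the shift: how near a continuum model comes to a real solvent is another matter. Carried out on this step, the rule gives 17.1 kcal/mol less 4.6 kcal/mol, that is 12.5 kcal/mol, and the calculation in the conductor-like model of acetonitrile has 10.3 kcal/mol, so that 2.2 kcal/mol lies between the two, outside the margin; the barrier in the gas phase, left as it is, lies 6.8 kcal/mol from the value computed in the conductor-like model of acetonitrile.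

How often such an estimate holds was counted on some computed cases of the class; for further cases it may hold less often.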